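`COC(=O)[C:8]#[N+:3][N-:9]C.C[C:5]#[C:2]c1cccnc1`

What is the barrier of the step below, and how does its number depend on the kind of energy and on the point from which it is counted?

C8 carries a methyl ester group and is bonded to N3, whose other neighbour, N9, carries a methyl group. C8-N3 is drawn as a triple bond, with a formal positive charge on N3 and a formal negative charge on N9. In the alkyne partner, C5 bears a methyl group and C2 a pyridine ring. The reaction as drawn is `COC(=O)[C:8]#[N+:3][N-:9]C.C[C:5]#[C:2]c1cccnc1>>COC(=O)[c:8]1[n:3][n:9](C)[c:5](C)[c:2]1-c1cccnc1`. The step drawn here, read from left to right, is a 1,3-dipolar cycloaddition of a nitrile imine to an alkyne. C8-C2 and N9-C5 form, and the product has a five-membered ring of C8, N3, N9, C5 and C2.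

How high is the saddle point between these two ends? Does its number stay put when zero-point energy, enthalpy and free energy replace the bare electronic energy? And does it stay put when the count starts at the complex of the two partners?

As a convention, energies are given in electronic energy at ωB97M-V/def2-TZVP//B3LYP-D3(BJ)/def2-SVP in the gas phase, unless something else is named, and a barrier is counted from the separated molecules. For this step the calculation gives a 9.0 kcal/mol barrier in electronic energy above the separated molecules at ωB97M-V/def2-TZVP//B3LYP-D3(BJ)/def2-SVP in the gas phase. The next kind of energy brings a 9.7 kcal/mol barrier in electronic energy with zero-point energy above the separated molecules at ωB97M-V/def2-TZVP//B3LYP-D3(BJ)/def2-SVP in the gas phase. The enthalpy of activation is the enthalpy of the transition state minus the enthalpy of the starting point, with zero-point and thermal terms included in both. This step has a 9.3 kcal/mol barrier in enthalpy above the separated molecules at ωB97M-V/def2-TZVP//B3LYP-D3(BJ)/def2-SVP in the gas phase. Free energy in its harmonic form brings a 23.9 kcal/mol barrier in free energy (harmonic, 1 atm) above the separated molecules at ωB97M-V/def2-TZVP//B3LYP-D3(BJ)/def2-SVP in the gas phase. A separate treatment of the low modes leads to a 24.2 kcal/mol barrier in free energy (low modes after Grimme, 1 atm) above the separated molecules at ωB97M-V/def2-TZVP//B3LYP-D3(BJ)/def2-SVP in the gas phase. The standard state is the remaining choice, and the harmonic treatment then comes to a 22.0 kcal/mol barrier in free energy (harmonic, 1 M) above the separated molecules at ωB97M-V/def2-TZVP//B3LYP-D3(BJ)/def2-SVP in the gas phase. The low-mode treatment with that same standard state comes to a 22.3 kcal/mol barrier in free energy (low modes after Grimme, 1 M) above the separated molecules at ωB97M-V/def2-TZVP//B3LYP-D3(BJ)/def2-SVP in the gas phase.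

So far every count has started at the separated molecules. The two partners also form a complex, and that minimum is a second zero. How high is the same saddle point above it? Counted this way, the step has a 15.3 kcal/mol barrier in electronic energy above the complex of the two partners at ωB97M-V/def2-TZVP//B3LYP-D3(BJ)/def2-SVP in the gas phase. The same complex serves as the zero for a 16.5 kcal/mol barrier in free energy (low modes after Grimme, 1 atm) above the complex of the two partners at ωB97M-V/def2-TZVP//B3LYP-D3(BJ)/def2-SVP in the gas phase. How far apart do the two zeros lie? Counted from the complex of the two partners the barrier in electronic energy at B3LYP-D3(BJ)/def2-SVP in the gas phase is 9.1 kcal/mol higher than counted from the separated molecules. The depth of the complex is no sharp number here: in a double-zeta basis close partners borrow each other's basis functions, and that lowers both the complex and the transition state by a few kcal/mol against the separated molecules.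

Where does the step lead? The step has a reaction energy of -100.0 kcal/mol in electronic energy between the minima at the two ends of the path at B3LYP-D3(BJ)/def2-SVP in the gas phase. The step reaches a reaction energy of -105.8 kcal/mol in electronic energy between the minima at the two ends of the path at ωB97M-V/def2-TZVP//B3LYP-D3(BJ)/def2-SVP in the gas phase.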